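The forecaster thought first of a carbon group shifting between neighbouring carbons on seeing `C[C:5]1(/[C:1](=[CH:6]/N)[NH2:3])CC1N>>C[C:5]1([CH:6](N)[C-:1]=[NH2+:3])CC1N`. What does the drawing itself settle? The molecule on the left holds a three-membered ring, with a methyl group on one ring carbon and an amino group on another. The methyl-bearing ring carbon is C5. It is joined to C1, which carries the amino nitrogen N3 and a double bond to C6, and C6 carries a further amino group. On the right, C5 is joined to C6, while C1 bears a formal minus charge next to a formal plus charge on N3. So C5-C6 forms and C5-C1 breaks, C1-C6 drops to a single bond, and C1-N3 rises to a double bond.

The drawing gives no heights and no distances, and these had to be estimated. The forecaster inferred that the right-hand drawing stood for a carbene at C1, supported by its amino group. It reasoned that the step would climb from a stable alkene with two amino groups to a much less stable divalent carbon. The forecaster thought the ring carbon would be reasonably good at bridging. It argued that the amino groups should help at C6 and at C1. The forecaster judged that the barrier would still lie above the energy of the uphill product. It pictured C5 bridging C1 and C6 at the saddle point. A strongly uphill step should have a saddle point resembling its product. The forecaster expected the new C5-C6 bond to be fairly short there and the old C5-C1 bond to be considerably stretched. It concluded that the transition state would be late.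

What must be fixed before any height means anything? What follows is electronic energy at ωB97M-V/def2-TZVP on geometries from B3LYP-D3(BJ)/def2-SVP in the gas phase wherever nothing else is named, with each barrier counted from the minimum at the reactant end of the path. Does the path stop anywhere between its ends? The path has a single stage. The top of it carries a single imaginary frequency of 489i cm-1.

How much does the far end cost? The computed answer is a reaction energy in electronic energy between the minima at the two ends of the path at ωB97M-V/def2-TZVP//B3LYP-D3(BJ)/def2-SVP in the gas phase that comes to 34.8 kcal/mol. And how high is the pass itself? The calculation gives a barrier of 66.5 kcal/mol in electronic energy above the minimum at the reactant end of the path at ωB97M-V/def2-TZVP//B3LYP-D3(BJ)/def2-SVP in the gas phase. The blind forecast of 48.0 kcal/mol for the barrier in electronic energy above the minimum at the reactant end of the path at ωB97M-V/def2-TZVP//B3LYP-D3(BJ)/def2-SVP in the gas phase came out 18.5 kcal/mol too low.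

Now the bond that has to go. The optimised structures have a C5-C1 distance of 1.50 Å at the reactant end of the path and a C5-C1 distance of 1.91 Å at the transition state. The forecast of 2.15 Å for C5-C1 came out 0.24 Å too long.

The bond being made comes next. The computed geometry has a C5-C6 distance of 1.92 Å. The forecast of 1.85 Å for C5-C6 came out 0.07 Å too short, which counts as a hit. The path ends with a C5-C6 distance of 1.54 Å at the product end of the path. C5-C6 at the transition state, 1.92 Å, and C5-C1, 1.91 Å, are about the same.

Distances alone leave a question open: how much bonding is there at those distances? Bond orders are Wiberg bond orders in the IAO basis and charges are IAO charges, at B3LYP-D3(BJ)/def2-SVP. The calculation finds a C5-C6 bond order of 0.47 at the transition state and a C5-C1 bond order of 0.43. The two bonds that stay in place show a C1-N3 bond order of 1.29 and a C1-C6 bond order of 1.28.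

Where does the charge go? Along the path, C1 has a charge of 0.09 e on C1 at the reactant end of the path and a charge of -0.20 e on C1 at the transition state. For C6 there is a charge of -0.15 e on C6 at the reactant end of the path and a charge of 0.03 e on C6 at the transition state. The shifting carbon has a charge of 0.02 e on C5 at the reactant end of the path and a charge of 0.03 e on C5 at the transition state.

Which motion carries the molecule across the pass? C5-C6 makes up 40% of the stretching of the two forming and breaking bonds in the imaginary mode, and C5-C1 makes up 60% of the stretching of the two forming and breaking bonds in the imaginary mode.

How far along the bond changes are at the top remains to be asked. C5-C6 has made 49% of its change in bond order at the transition state, and C5-C1 has made 58% of its change in bond order. On average the two forming and breaking bonds stand at 53% of their change in bond order. The blind forecast that the transition state would be late does not hold: the saddle point is central.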